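Question: for the cycloaddition `F/[CH:3]=[CH:7]/[CH:2]=[CH2:8].COC(=O)[C:5](F)=[CH2:4]>>COC(=O)[C@:5]1(F)[C@H:3](F)[CH:7]=[CH:2][CH2:8][CH2:4]1`, how does the computed barrier differ from one level of theory to another when the geometries stay those of a single level?

Start with the structures as drawn. The diene `F/[CH:3]=[CH:7]/[CH:2]=[CH2:8]` carries a fluorine on C3 and ends in an unsubstituted methylene group at C8. The alkene `COC(=O)[C:5](F)=[CH2:4]` carries both a fluorine and the methyl ester group on C5, while C4 is a plain methylene end. In the product `COC(=O)[C@:5]1(F)[C@H:3](F)[CH:7]=[CH:2][CH2:8][CH2:4]1` the two fluorine-bearing carbons, C3 and C5, are joined to each other, and the two methylene ends, C8 and C4, likewise. Two bonds form: C8-C4 closes and C3-C5 closes. C8-C2, C7-C3 and C4-C5 each drop to a single bond, and C2-C7 rises to a double bond. At the saddle point the reacting atoms form a ring of six atoms, with the diene s-cis and the approach endo.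

The saddle point and the minima on both sides were optimised at B3LYP-D3(BJ)/def2-SVP; every other level is a single point on those geometries. What is open? Which way, and by how much, does the barrier shift on going to each of the other four levels? What are the barriers themselves, and what are the reaction energies?

The convention comes before any energy: the level is B3LYP-D3(BJ)/def2-SVP in the gas phase and the energies are given in electronic energy, unless something else is named; a barrier is counted from the separated molecules.

The shifts come next, one level after another. With the first of the other levels, in electronic energy in the gas phase, the change from B3LYP-D3(BJ)/def2-SVP to B3LYP/6-31G(d)//B3LYP-D3(BJ)/def2-SVP raises the barrier, counted from the separated molecules, by 8.8 kcal/mol. For the next level, in electronic energy in the gas phase, the change from B3LYP-D3(BJ)/def2-SVP to ωB97X-D/def2-SVP//B3LYP-D3(BJ)/def2-SVP raises the barrier, counted from the separated molecules, by 4.5 kcal/mol. Keeping that name but with the other basis set, in electronic energy in the gas phase, the change from B3LYP-D3(BJ)/def2-SVP to ωB97X-D/def2-TZVP//B3LYP-D3(BJ)/def2-SVP raises the barrier, counted from the separated molecules, by 9.1 kcal/mol. Finally, in electronic energy in the gas phase, the change from B3LYP-D3(BJ)/def2-SVP to ωB97M-V/def2-TZVP//B3LYP-D3(BJ)/def2-SVP raises the barrier, counted from the separated molecules, by 8.1 kcal/mol.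

Now the barriers in the same order. The geometry's own level yields a barrier of 10.6 kcal/mol in electronic energy above the separated molecules at B3LYP-D3(BJ)/def2-SVP in the gas phase. The single points then give a barrier of 19.3 kcal/mol in electronic energy above the separated molecules at B3LYP/6-31G(d)//B3LYP-D3(BJ)/def2-SVP in the gas phase. Next stands a barrier of 15.1 kcal/mol in electronic energy above the separated molecules at ωB97X-D/def2-SVP//B3LYP-D3(BJ)/def2-SVP in the gas phase. After it comes a barrier of 19.7 kcal/mol in electronic energy above the separated molecules at ωB97X-D/def2-TZVP//B3LYP-D3(BJ)/def2-SVP in the gas phase. The remaining single point has a barrier of 18.7 kcal/mol in electronic energy above the separated molecules at ωB97M-V/def2-TZVP//B3LYP-D3(BJ)/def2-SVP in the gas phase.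

The reaction energies take the same order. The calculation finds a -46.6 kcal/mol reaction energy in electronic energy between the separate, relaxed molecules of the two sides at B3LYP-D3(BJ)/def2-SVP in the gas phase. Then comes a -39.0 kcal/mol reaction energy in electronic energy between the separate, relaxed molecules of the two sides at B3LYP/6-31G(d)//B3LYP-D3(BJ)/def2-SVP in the gas phase. The computed values continue with a -53.4 kcal/mol reaction energy in electronic energy between the separate, relaxed molecules of the two sides at ωB97X-D/def2-SVP//B3LYP-D3(BJ)/def2-SVP in the gas phase and a -45.8 kcal/mol reaction energy in electronic energy between the separate, relaxed molecules of the two sides at ωB97X-D/def2-TZVP//B3LYP-D3(BJ)/def2-SVP in the gas phase. The series closes with a -48.6 kcal/mol reaction energy in electronic energy between the separate, relaxed molecules of the two sides at ωB97M-V/def2-TZVP//B3LYP-D3(BJ)/def2-SVP in the gas phase.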